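The bonds that have to be made in `C1CC1[N+:9](=[CH2:1])[O-:3].CCC[C:6]#[N:2]>>CCC[C:6]1=[N:2][CH2:1][N:9](C2CC2)[O:3]1` are C1-N2 and O3-C6. The step drawn here, read from left to right, is a 1,3-dipolar cycloaddition of a nitrone to a nitrile. The nitrone `C1CC1[N+:9](=[CH2:1])[O-:3]` carries a formal positive charge on N9 and a formal negative charge on O3. N9 bears a cyclopropyl group and is double-bonded to C1, a methylene carbon, while O3 is bonded to N9 alone. The nitrile `CCC[C:6]#[N:2]` has a propyl chain on C6, and C6 is triple-bonded to N2, which bears no substituent. No bond is drawn as breaking: C1-N9 drops to a single bond, and N2-C6 goes from triple to double. The product `CCC[C:6]1=[N:2][CH2:1][N:9](C2CC2)[O:3]1` holds a new ring of five atoms and no formal charge; C1 is now a methylene link between two nitrogens, and C6 bears the propyl chain, O3 and a double bond to N2. Barriers from the separated molecules, in electronic energy, in the gas phase, on geometries optimised at B3LYP-D3(BJ)/def2-SVP. At B3LYP/def2-SVP this step's barrier is 19.2 kcal/mol, at B3LYP-D3(BJ)/def2-SVP 13.6 kcal/mol: a move by -5.6 kcal/mol. Among the 55 steps of its class computed alike the median move is -6.3 kcal/mol; between -7.0 kcal/mol and -5.6 kcal/mol lie eight of ten: this step lies at the upper edge of that span. Take the barrier at B3LYP/def2-SVP of a next step computed alike and add the median of its class; the barrier at B3LYP-D3(BJ)/def2-SVP should lie within 0.7 kcal/mol of that: it held in eight of ten or more of these steps. Taken as it is, this step's barrier at B3LYP/def2-SVP misses the one at B3LYP-D3(BJ)/def2-SVP by 5.6 kcal/mol; with the median added it reads 12.9 kcal/mol and misses by 0.7 kcal/mol: within the allowance. This step is itself among the 55 steps counted.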